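`C[CH:1]=[N+:2]=[N-:7].CCN(C)[C:8]#[N:6]>>CCN(C)[C:8]1=[N:6][N:7]=[N:2][C@H:1]1C` and `C[CH:1]=[N+:2]=[N-:7].CC(C)N(C)[C:8]#[N:6]>>CC(C)N(C)[C:8]1=[N:6][N:7]=[N:2][C@@H:1]1C`.

The pair shown is made of two reactions of a single class: from left to right as drawn, a 1,3-dipolar cycloaddition of a diazo compound to a cyano group each time.

One swap separates the two: the ethyl member has an ethyl group at the spot where the isopropyl member has an isopropyl group. Left-hand side, for both members, two molecules. The diazo compound has C1, bearing a methyl group and a hydrogen, bonded to N2, and N2 bonded to the end atom N7, with a formal plus on N2 and a formal minus on N7. The partner has the cyano group C8 and N6, with C8 also bonded to an amino nitrogen that bears a methyl group and the varied group. Right-hand side, for both members, one molecule with no formal charges and a five-membered ring: C1, C8, N6, N7, N2. Two bonds are new there, C1-C8 and N7-N6. No link between atoms is gone, but C1-N2 drops to a single bond, and C8-N6, triple on the left, is drawn double on the right. Note for later: the varied group stands on the amino nitrogen on both sides. That nitrogen is bonded to C8, which puts the group one atom removed from C8.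

Structures are not part of the comparison: reactants and products are those optimised at B3LYP-D3(BJ)/def2-SVP for both levels; gas phase and electronic energy are common to the four reaction energies; two reaction energies within 1.0 kcal/mol of each other are too close to call; otherwise the more negative one is named as the lower; a reaction energy is, for both members, the difference between the separate, relaxed molecules of the two sides, left-hand side subtracted from right-hand side.

Taken at B3LYP-D3(BJ)/def2-SVP, the reaction energy is -25.6 kcal/mol in the ethyl member's case and -24.4 kcal/mol in the isopropyl member's; the two differ by 1.2 kcal/mol, with the ethyl member the lower.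

At B3LYP-D3(BJ)/def2-TZVP the ethyl member shows a reaction energy of -21.1 kcal/mol, the isopropyl member one of -19.7 kcal/mol; the difference comes to 1.4 kcal/mol, and the lower value belongs to the ethyl member.

The isopropyl member's reaction energy less the ethyl member's equals the energy of an exchange on paper, in which the isopropyl member's reaction runs forwards and the ethyl member's backwards.

On going from B3LYP-D3(BJ)/def2-SVP to B3LYP-D3(BJ)/def2-TZVP the reaction energy of the ethyl member shifts by +4.5 kcal/mol, the one of the isopropyl member by +4.7 kcal/mol; with its sign, the difference is +1.2 kcal/mol before and +1.4 kcal/mol after the change, 0.2 kcal/mol apart.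

From 39 reactions of this class 47 pairs were formed and counted: 0.4 kcal/mol is the median size of a difference's change, 4.5 kcal/mol that of a reaction energy's shift; in eight pairs out of ten the change is 1.8 kcal/mol or less; of 38 pairs with a lower member at B3LYP-D3(BJ)/def2-SVP, that member is still the lower at B3LYP-D3(BJ)/def2-TZVP in 35, the other one in none, and the call is too close in 3; this pair was itself counted.

If the pair is a new one of this class, no correction is applied: the difference at B3LYP-D3(BJ)/def2-SVP is taken over at B3LYP-D3(BJ)/def2-TZVP, and eight times out of ten that misses by 1.8 kcal/mol or less; the ranking is kept in 35 of 38 ranked pairs; one reaction energy alone shifts by 4.5 kcal/mol in the median, at least double the 0.4 kcal/mol of a difference; the accuracy of either level is not what these counts test.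

This pair's own difference changes by 0.2 kcal/mol between the two settings, within the rule's 1.8 kcal/mol; the ranking is the same both times: the ethyl member lies lower at B3LYP-D3(BJ)/def2-SVP and at B3LYP-D3(BJ)/def2-TZVP.

How often such an estimate holds was counted on some computed cases of the class; for further cases it may hold less often.

B3LYP-D3(BJ)/def2-TZVP puts the reaction energies too high: on the same geometries ωB97M-V/def2-TZVP gives -28.7 kcal/mol for the ethyl member and -27.3 kcal/mol for the isopropyl member.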